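Two amino groups sit on or next to the reacting carbons of this step, `C=[C:9]=[C:2](/[C:3](N)=C\C)[NH2:6]>>C=[C:9]([C-:2]=[NH2+:6])/[C:3](N)=C\C`. Its class: steps of two public data sets, computed anew, in which bonds between the same elements form, break and change their order in the same pattern.

The reactant is an allene, with three carbons in a row: a methylene end, the central carbon C9, and C2 at the far end. C2 carries one amino group through N6 and an alkenyl substituent through C3. C3 holds the second amino group, and its double bond runs to a carbon that bears a methyl group and a hydrogen. C9 carries nothing beyond its two double bonds, one to the methylene end and one to C2. None of C2, C3 and C9 has a hydrogen, and the molecule is neutral, with no ring as drawn.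

In this step the alkenyl substituent shifts from C2 to the neighbouring carbon C9, and C3 is the atom that changes partners. C3-C2 breaks and C3-C9 forms, so the substituent arrives on C9 with its amino group, its double bond and its methyl group intact. C2-C9 drops to a single bond, and C2-N6 rises to a double bond. At the saddle point three of the four labelled atoms, C2, C3 and C9, form a ring, and C2-N6 lies outside it.

New in the product is the branch at C9, which now bears C3, C2 and the methylene end. C2 has two neighbours, C9 and N6, and is drawn with a formal minus charge, while N6 keeps its two hydrogens and is drawn with a formal plus charge.

Barriers from the minimum at the reactant end of the path, in electronic energy, in the gas phase, on geometries optimised at B3LYP-D3(BJ)/def2-SVP. 53.7 kcal/mol at B3LYP/def2-SVP, 53.4 kcal/mol at B3LYP-D3(BJ)/def2-SVP: this step's barrier moves by -0.3 kcal/mol between the two. Eight of ten of the 116 steps of its class computed alike show a move between -0.6 kcal/mol and +0.3 kcal/mol, with a median of -0.1 kcal/mol: this step lies inside that span. Between B3LYP/def2-SVP and B3LYP-D3(BJ)/def2-SVP the class's median move is small, -0.1 kcal/mol: on a next step of this class computed alike it is the allowance that counts: 0.5 kcal/mol around the barrier at B3LYP/def2-SVP with the median added, as in eight of ten or more of these steps. On this step itself 53.7 kcal/mol with the median added gives 53.6 kcal/mol, 0.2 kcal/mol from the 53.4 kcal/mol at B3LYP-D3(BJ)/def2-SVP: within that allowance; without the median added the miss is 0.3 kcal/mol; this step is itself among the 116 steps counted.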